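The forecaster could see the two drawn structures, the list of bonds that change, and the method to be used; it could see no energy, no distance and no bond order. The starting material is `[CH3:3][C@@H](O)CN[CH:6]=[O:8]`, an open chain with a methyl group at one end and a formamide at the other. The product is `O[C@H]1CN[C@H:6]([OH:8])[CH2:3]1`, a five-membered ring with nitrogen in it. To get from one to the other, the methyl carbon C3 has to bond to the formyl carbon C6, and one methyl hydrogen, H3, has to move to the carbonyl oxygen O8. In terms of bonds, C3-C6 forms, O8-H3 forms and C3-H3 breaks. The labelled equation is `O[C@@H](CN[CH:6]=[O:8])[CH3:3]>>O[C@H]1CN[C@H:6]([OH:8])[CH2:3]1`.

The forecaster reasoned that the hydrogen donor was an ordinary methyl group with nothing next to it to ease the departure of the hydrogen. It thought that the hydroxyl group and the nitrogen along the chain would give no electronic help. In the forecaster's view the amide nitrogen should also make C6 a poorer partner for an incoming carbon. Cutting a strong carbon-hydrogen bond while building a carbon-carbon bond at such a carbon was expected to be among the costliest things a closed-shell molecule can do, so the forecaster expected a very large barrier. The forecaster argued that such a barrier should go with a saddle point where the bond reorganisation is already substantially done. It pictured C3-H3 as well stretched, and it pictured O8-H3 as mostly made. The transition state was therefore expected to be late.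

Now to the optimised saddle point, where the reacting atoms H3, C3, C6 and O8 form a ring of four atoms. The hydrogen starts with a C3-H3 distance of 1.10 Å at the reactant end of the path. On its way across, the geometry shows a C3-H3 distance of 1.77 Å at the transition state. The forecast of 1.50 Å for C3-H3 was 0.27 Å too short. On the oxygen side the same structure has an O8-H3 distance of 1.06 Å, set against an O8-H3 distance of 0.97 Å at the product end of the path. For that contact, the blind forecast of 1.15 Å for O8-H3 at the transition state was 0.09 Å too long, which counts as a hit. The two carbons that must join stand at a C3-C6 distance of 2.53 Å, and the finished ring has a C3-C6 distance of 1.57 Å at the product end of the path.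

Distances are one measure of progress, and bond orders are another. A word on definitions: the charges are IAO charges and the bond orders are of Wiberg's kind, in the IAO basis, at B3LYP-D3(BJ)/def2-SVP. By that measure C3-H3 stands at 77% of its change in bond order at the transition state, and O8-H3 stands at 65% of its change in bond order. For the ring closure, C3-C6 stands at 22% of its change in bond order. Across the set, the three forming and breaking bonds have made 55% of their change in bond order on average. As to where the saddle point lies on the path, the blind forecast that the transition state would be late does not hold: the transition state is central.

What remains is the cost of the step. The convention is this: unless something else is named, an energy here is an electronic energy at ωB97M-V/def2-TZVP on geometries from B3LYP-D3(BJ)/def2-SVP in the gas phase, and a barrier is counted from the minimum at the reactant end of the path. The product side comes with a 14.8 kcal/mol reaction energy in electronic energy between the minima at the two ends of the path at ωB97M-V/def2-TZVP//B3LYP-D3(BJ)/def2-SVP in the gas phase. For the climb itself the calculation gives an 85.4 kcal/mol barrier in electronic energy above the minimum at the reactant end of the path at ωB97M-V/def2-TZVP//B3LYP-D3(BJ)/def2-SVP in the gas phase. The blind forecast of 80.0 kcal/mol for the barrier in electronic energy above the minimum at the reactant end of the path at ωB97M-V/def2-TZVP//B3LYP-D3(BJ)/def2-SVP in the gas phase was 5.4 kcal/mol too low.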